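Start with what the drawing shows for certain: `Clc1ccccc1/[CH:2]=[CH:9]\[CH2:1][N:8]=[N+:7]=[N-:3]>>Clc1ccccc1[C@@H:2]([N:3]=[N+:7]=[N-:8])[CH:9]=[CH2:1]`. C1 is a methylene carbon and carries the azide group through N8. C9, next to it, bears one hydrogen and is joined by the double bond to C2. C2 bears the benzene ring, whose chlorine stands on the ring carbon next to the point of attachment. The azide chain runs N8, N7, N3, with N3 at its open end. On the right of the arrow, N3 is bonded to C2, which still carries the ring, and C1 is the terminal methylene carbon of a new alkene.

Reading the two sides against each other, N3-C2 forms and N8-C1 breaks, while C1-C9 rises to a double bond and C9-C2 drops to a single bond. The step drawn here, read from left to right, is a [3,3]-sigmatropic shift of an allylic azide (Winstein rearrangement).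

What has to be settled? Does anything stand between the two ends of the path, such as an intermediate with one bond gone and the other still missing? The path has a single stage. The next thing to ask is how the two bonds share the change. By bond order is meant the Wiberg bond order in the IAO basis, by charge the IAO charge, at B3LYP-D3(BJ)/def2-SVP. Does N8-C1 give way in advance of N3-C2, or the reverse? Along the path N8-C1 changes before N3-C2.

How long are the two bonds at the saddle point? The optimised structure has 2.14 Å for N3-C2 and 2.19 Å for N8-C1 at the transition state. The yardstick is the single bond at each end of the path, with N8-C1 measuring 1.48 Å at the reactant end of the path and N3-C2 measuring 1.48 Å at the product end of the path. How far has each bond travelled in bond order? N3-C2 stands at 35% of its change in bond order at the transition state, and N8-C1 stands at 67% of its change in bond order. And the pair as a whole? The two forming and breaking bonds have made 51% of their change in bond order on average, and the saddle point is central.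

What of the carbon chain at that point? Its two links show a bond order of 1.53 for C1-C9 at the transition state and a bond order of 1.39 for C9-C2. The azide chain has a bond order of 1.89 for N3-N7 and a bond order of 1.92 for N7-N8.

Does the charge on the two atoms of the new bond stay put on the way to the saddle point? Beside N3 with a charge of -0.19 e at the reactant end of the path stands N3 with a charge of -0.30 e at the transition state. Beside C2 with a charge of -0.12 e at the reactant end of the path stands C2 with a charge of -0.03 e at the transition state.

What moves at the saddle point itself? The structure has a single imaginary frequency of 301i cm-1, and N8-C1 makes up 55% of the stretching of the two forming and breaking bonds in the imaginary mode.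

Now the cost, which needs a convention. For the energies, unless something else is named, an energy here is an electronic energy at PBE0-D3(BJ)/def2-TZVP on geometries from B3LYP-D3(BJ)/def2-SVP in the gas phase, and a barrier is counted from the reactant at its lowest located minimum. The climb to the saddle point comes out as a barrier of 28.8 kcal/mol in electronic energy above the reactant at its lowest located minimum at PBE0-D3(BJ)/def2-TZVP//B3LYP-D3(BJ)/def2-SVP in the gas phase. Where does the step end? The calculation places the two sides apart by a 2.2 kcal/mol reaction energy in electronic energy between the separate, relaxed molecules of the two sides at PBE0-D3(BJ)/def2-TZVP//B3LYP-D3(BJ)/def2-SVP in the gas phase.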